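The forecaster could see the two drawn structures, the list of bonds that change, the method and the medium. It could see no energy, no distance and no geometry of the saddle point. The starting material is `O[C:5]1([NH:6][N:2]=[CH2:4])C[CH2:1]1`, a three-membered carbon ring whose carbon C5 carries a hydroxyl group and the nitrogen N6. N6 is bonded to N2, and N2 is doubly bonded to the terminal methylene carbon C4. The product is `O[C-:5]1C[CH2:1][CH2:4][N:2]=[NH+:6]1`, a six-membered ring. To get there, C5-C1 breaks and C1-C4 forms. As drawn, the product has a formal negative charge on C5 and a formal positive charge on N6.

The forecaster pictured the step as a saturated carbon moving from one end of a short chain to the other. It reasoned that such a migrating carbon has neither a lone pair nor a pi system to support the partly broken bond, so the shift should be difficult. It thought that opening the small ring would not pay for a product with separated charges in the gas phase. The forecaster judged that the hydroxyl group would give the negative carbon only limited help, and that the positive charge would stay put on N6. From this it expected the climb to be a demanding one. It also expected a transition state that looks like the product. The new bond should then already be fairly short, and the old bond should be clearly stretched and somewhat longer than the new one.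

Now to the optimised saddle point, starting with the geometry. It is a true transition state with a single imaginary frequency of 450i cm-1. The bond being made comes out as C1-C4 measuring 2.46 Å at the transition state, against C1-C4 measuring 1.54 Å at the product end of the path. On that distance, the blind forecast of 2.05 Å for C1-C4 at the transition state is 0.41 Å shorter than the calculated value. The bond being given up starts as C5-C1 measuring 1.50 Å at the reactant end of the path, and the calculation finds C5-C1 measuring 2.17 Å at the transition state. The forecast of 2.15 Å for C5-C1 is 0.02 Å shorter than the calculated value and counts as a hit.

The next question is how high the saddle point lies. A word on conventions: what follows is electronic energy at ωB97M-V/def2-TZVP on geometries from B3LYP-D3(BJ)/def2-SVP in the gas phase wherever nothing else is named, with each barrier counted from the minimum at the reactant end of the path. The ring expansion has to get over a 48.2 kcal/mol barrier in electronic energy above the minimum at the reactant end of the path at ωB97M-V/def2-TZVP//B3LYP-D3(BJ)/def2-SVP in the gas phase. For the height of the climb, the blind forecast of 42.0 kcal/mol for the barrier in electronic energy above the minimum at the reactant end of the path at ωB97M-V/def2-TZVP//B3LYP-D3(BJ)/def2-SVP in the gas phase lies 6.2 kcal/mol under the calculated value.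

What remains is how far the two bonds have come when the top is reached. Here charges are IAO charges and bond orders are Wiberg bond orders in the IAO basis, at B3LYP-D3(BJ)/def2-SVP. The optimised structure has C1-C4 with a bond order of 0.35 at the transition state and C5-C1 with a bond order of 0.39. In terms of progress, C1-C4 has made 35% of its change in bond order, while C5-C1 has made 61% of its change in bond order. Over the pair, the two forming and breaking bonds have made 48% of their change in bond order on average. As to where the saddle point sits along the path, the blind forecast that the transition state would be late does not hold: this is a central transition state.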